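Of the bond that boron makes and the bond that boron gives up in this step, which one changes first?

The step as drawn: `C[C:9]#[C:1][CH2:6][B:3]1OCCO1.FC[CH:5]=[O:4]>>C[C:9](=[C:1]=[CH2:6])[C@@H:5](CF)[O:4][B:3]1OCCO1`. The step drawn here, read from left to right, is a propargylboration of an aldehyde, in which the far end of the triple bond takes the carbonyl carbon over a ring of six. Partner A is `C[C:9]#[C:1][CH2:6][B:3]1OCCO1`, which bears C1, B3, C6 and C9, and partner B is `[O:4]=[CH:5]CF`, which bears O4 and C5.

In partner A the boron B3 stands in a five-membered ring with two oxygens and two carbons. Outside that ring it is bonded to the methylene C6, C6 is joined to C1, and C1 is triple-bonded to C9, which carries a methyl group. In partner B the carbonyl carbon C5 carries a fluoromethyl group and one hydrogen, and O4 is its oxygen.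

Reading across the arrow, C9-C5 forms, B3-O4 forms and C6-B3 breaks. The triple bond C9-C1 ends as a double bond, C1-C6 rises to a double bond, and O4-C5 drops to a single bond.

Open points: do these changes run through an intermediate, how long are the three bonds at the saddle point, which partner gives electrons, and how high is the climb?

The path runs in one stage. At the transition state the reacting atoms form a ring of six: C9, C1, C6, B3, O4 and C5. The optimised saddle point, with a single imaginary frequency of 270i cm-1, has 2.21 Å for C9-C5 and 1.54 Å for B3-O4 and 1.73 Å for C6-B3 at the transition state. For scale, the minima on either side have C6-B3 at 1.58 Å at the reactant end of the path, C9-C5 at 1.52 Å at the product end of the path and B3-O4 at 1.35 Å.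

By bond order is meant the Wiberg bond order in the IAO basis, by charge the IAO charge, at B3LYP-D3(BJ)/def2-SVP. How far has each bond come? In the calculation, B3-O4 stands at 62% of its change in bond order at the transition state. On the bond boron gives up, C6-B3 stands at 29% of its change in bond order. On the carbon-carbon side, C9-C5 stands at 31% of its change in bond order. On average the three forming and breaking bonds stand at 41% of their change in bond order, and the transition state is central. Back to boron: at the transition state, C6-B3 is less advanced than B3-O4, and along the path B3-O4 changes before C6-B3.

Which bond carries the motion over the saddle point? Of the stretching of the three forming and breaking bonds in the imaginary mode, C9-C5 makes up 84%.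

Which partner gives electrons? Comparing frontier orbitals, the gap from the HOMO of partner B to the LUMO of partner A at B3LYP-D3(BJ)/def2-SVP, 8.6 eV, is larger than the gap from the HOMO of partner A to the LUMO of partner B at B3LYP-D3(BJ)/def2-SVP, 5.1 eV. Counting charge, partner B has given up 0.07 e of charge at the transition state, and partner A has taken up 0.07 e of charge at the transition state.

Now the energy. Energies are given in free energy (harmonic, 1 atm) at ωB97M-V/def2-TZVP//B3LYP-D3(BJ)/def2-SVP in the gas phase and a barrier is counted from the complex of the two partners, unless something else is named. For the climb over this saddle point, the calculation finds a barrier of 17.6 kcal/mol in free energy (harmonic, 1 atm) above the complex of the two partners at ωB97M-V/def2-TZVP//B3LYP-D3(BJ)/def2-SVP in the gas phase. Where does the step end? It comes out with a reaction energy that comes to -28.8 kcal/mol in free energy (harmonic, 1 atm) between the minima at the two ends of the path at ωB97M-V/def2-TZVP//B3LYP-D3(BJ)/def2-SVP in the gas phase.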